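Notes to self, one step to keep straight: `C/[N:5]=[C:6](\c1ccc([N+](=O)[O-])cc1)[N:9]=[N+:3]=[N-:4]>>C[n:5]1[c:6](-c2ccc([N+](=O)[O-])cc2)[n:9][n:3][n:4]1`.

What the forecaster thought on seeing these structures was that the lone pair on the imine nitrogen N5 would attack the terminal azide nitrogen N4 and close the chain on itself.

As drawn, from left to right, this step is an azide-tetrazole ring closure.

Reading the drawing: N5 carries the methyl group, and C6 carries the para-nitrophenyl group. The azide chain hangs on C6 through N9. Along that chain N3 bears the formal positive charge and N4 the formal negative one. N5-N4 is the new bond, and no bond breaks as drawn. The product has a five-membered ring made of one carbon and four nitrogens, with the methyl group and the aryl group on neighbouring ring atoms.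

Now the forecast on the barrier. The forecaster reasoned that the methyl group would make N5 a somewhat better nucleophile. It reasoned that the para-nitrophenyl group should pull density out of the lone pair on N5, and it argued that this should raise the barrier slightly. The forecaster judged that N4 would be a reasonably good acceptor once the chain had bent. The forecaster guessed a figure for the barrier with the withdrawing aryl group in mind.

Then the forecast on the geometry. The forecaster pictured N5 and N4 starting well apart and approaching toward the length of a ring bond. It reasoned that the saddle point would come once the chain had bent into the ring arrangement, with little overlap yet realized in the new bond. The forecaster guessed a value for N5-N4 at that point. It expected that value to lie roughly midway through the full change in distance. It expected the stabilization of the ring to arrive late, and it concluded that the transition state would be central.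

On to the calculation. For the energies, unless something else is named, an energy here is an electronic energy at PBE0-D3(BJ)/def2-TZVP on geometries from B3LYP-D3(BJ)/def2-SVP in the gas phase, and a barrier is counted from the minimum at the reactant end of the path. The saddle point linking the open chain and the ring has a single imaginary frequency of 282i cm-1.

How high is the climb to it? The calculation gives a barrier in electronic energy above the minimum at the reactant end of the path at PBE0-D3(BJ)/def2-TZVP//B3LYP-D3(BJ)/def2-SVP in the gas phase that comes to 14.0 kcal/mol. The blind forecast of 19.0 kcal/mol for the barrier in electronic energy above the minimum at the reactant end of the path at PBE0-D3(BJ)/def2-TZVP//B3LYP-D3(BJ)/def2-SVP in the gas phase came out 5.0 kcal/mol too high.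

Beyond the saddle point lies the closed ring, with a reaction energy in electronic energy between the minima at the two ends of the path at PBE0-D3(BJ)/def2-TZVP//B3LYP-D3(BJ)/def2-SVP in the gas phase that comes to -22.4 kcal/mol.

How far apart are the two ring-closing nitrogens along the way? The closed ring has N5-N4 measuring 1.35 Å at the product end of the path. The optimised saddle point has N5-N4 measuring 2.19 Å at the transition state. On that distance, the forecast of 2.02 Å for N5-N4 came out 0.17 Å too short.

What remains is how far the electrons have moved at the top. For that, charges are IAO charges and bond orders are Wiberg bond orders in the IAO basis, at B3LYP-D3(BJ)/def2-SVP. The open chain has -0.31 e on N5 at the reactant end of the path and -0.12 e on N4. The saddle point has -0.24 e on N5 at the transition state and -0.07 e on N4.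

Now the bonds at that same point. The ring-closing bond has a bond order of 0.32 for N5-N4, and N5-N4 stands at 23% of its change in bond order. The other bonds on my list stand at a bond order of 1.09 for C6-N9, a bond order of 1.74 for N5-C6 and a bond order of 2.21 for N3-N4.

Last item, the look of the path and of its saddle point. Along the path the bonds change in one stage. The blind forecast that the transition state would be central does not hold: the saddle point is early.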